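Which bonds have to be made and broken, by atom label, in `C/[N:4]=[CH:3]/[CH-:9][N+:7]#[C:2]c1ccc(Cl)cc1>>C[n:4]1[cH:3][cH:9][n:7][c:2]1-c1ccc(Cl)cc1`?

The step drawn here, read from left to right, is a ring closure of a C-imidoyl nitrile ylide to an imidazole.

The open chain runs N4, C3, C9, N7, C2, and its two ends are the atoms that bond: C2-N4 forms. No bond breaks.

What do the reacting atoms bear in the reactant? N4 carries a methyl group and is doubly bonded to C3. C3 carries one hydrogen and is joined to C9. C9 carries one hydrogen and the formal negative charge, and is joined to N7. N7 carries the formal positive charge and is triply bonded to C2. C2 carries a phenyl ring with chlorine para to it.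

What happens to the multiple bonds of the chain? C3-N4 drops to a single bond. C9-C3 rises to a double bond. C2-N7, drawn triple in the reactant, is drawn double in the product.

What is new in the product? C2-N4 closes a five-membered ring of N4, C3, C9, N7 and C2, and the formal charges on C9 and N7 are gone. N4 now bears three single bonds, to its methyl group, C3 and C2. C2 now has N4 as a third neighbour beside N7 and its chlorophenyl ring.

Both barriers start from the reactant at its lowest located minimum; B3LYP-D3(BJ)/def2-SVP is the level of geometries, harmonic frequencies and energies alike; the gas is ideal, 1 atm, 298.15 K; in this class one molecule passes through the saddle point.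

Three terms lead from the electronic barrier to the free energy of activation: zero-point energy, thermal enthalpy, and minus the temperature times the entropy, each as a change.

The electronic barrier of this step, 2.1 kcal/mol, becomes 2.4 kcal/mol in free energy: the correction amounts to +0.3 kcal/mol.

+1.1 kcal/mol is the entropy term by itself: translation and nearly all rotation of the single molecule carry through to the saddle point unchanged.

A median correction of +0.6 kcal/mol comes from 77 counted steps of the class; the range +0.1 kcal/mol to +1.2 kcal/mol covers four of five; the step told here lies inside that range.

With only the electronic barrier of a further step in hand: add 0.6 kcal/mol, keep 0.6 kcal/mol as margin; at least four of five counted steps lay inside.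

Here: 2.7 kcal/mol by the sum, 2.4 kcal/mol by the calculation: 0.3 kcal/mol apart, inside the margin.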